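`C[Si](C)(C)[N:4]=[N+:9]=[N-:2].C[C:1](C=O)=[CH2:5]`

Which bonds have to be made and which broken, and do N4-C5 and N2-C1 belong among them? Read the reaction as drawn: `C[Si](C)(C)[N:4]=[N+:9]=[N-:2].C[C:1](C=O)=[CH2:5]>>C[Si](C)(C)[N:4]1[N:9]=[N:2][C@:1](C)(C=O)[CH2:5]1`. The step drawn here, read from left to right, is a 1,3-dipolar cycloaddition of an azide to an alkene.

Take the left side and you find two molecules. One, `C[Si](C)(C)[N:4]=[N+:9]=[N-:2]`, is trimethylsilyl azide: a silicon atom carrying three methyl groups, bonded to the nitrogen chain N4, N9, N2. As drawn, N4 and N9 share a double bond, N9 and N2 share another, N9 carries the positive formal charge and N2 the negative one. The other molecule, `[CH2:5]=[C:1](C)C=O`, has a carbon-carbon double bond between C1 and C5. C5 is the methylene end, with two hydrogens. C1 carries a methyl group and a formyl group.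

Which end of the azide meets which end of the alkene? As drawn, N4, the nitrogen with the silyl group, meets C5, and N2, the nitrogen with the negative charge, meets C1. So two bonds form, N4-C5 and N2-C1, and you will find no bond that breaks outright. What becomes of the double bonds? N4-N9 drops to a single bond, and C5-C1 drops to a single bond. N9-N2 is drawn as a double bond on both sides of the arrow.

What is new in the product, `C[C@@:1]1(C=O)[CH2:5][N:4]([Si](C)(C)C)[N:9]=[N:2]1`? You now have a ring of five atoms, and the formal charges are gone. N4 bears the trimethylsilyl group and has single bonds to N9 and C5. C1 bears the methyl group, the formyl group, N2 and C5, and it is drawn as a stereocentre with one configuration.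

Electronic energies in the gas phase, barriers from the separated molecules; both levels on geometries from B3LYP-D3(BJ)/def2-SVP. -8.7 kcal/mol: by so much this step's barrier moves from B3LYP/def2-SVP, 23.3 kcal/mol, to B3LYP-D3(BJ)/def2-SVP, 14.6 kcal/mol. Among the 443 steps of its class computed alike the median move is -7.8 kcal/mol; between -9.4 kcal/mol and -6.3 kcal/mol lie eight of ten: this step lies inside that span. A next step of this class computed alike: its barrier at B3LYP/def2-SVP plus the class's median, give or take 1.6 kcal/mol, is what to expect at B3LYP-D3(BJ)/def2-SVP: it held in eight of ten or more of these steps. This step's own sum, 15.5 kcal/mol, misses its barrier at B3LYP-D3(BJ)/def2-SVP by 0.9 kcal/mol: within the allowance.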